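`C=CC[N+:9](=[CH2:4])[O-:8].COC[CH:5]=[CH2:7]>>C=CC[N:9]1[CH2:4][CH2:7][C@H:5](COC)[O:8]1` is the methoxymethyl member, and `C=CC[N+:9](=[CH2:4])[O-:8].C1CC1[CH:5]=[CH2:7]>>C=CC[N:9]1[CH2:4][CH2:7][C@H:5](C2CC2)[O:8]1` is the cyclopropyl member. The two reactions shown share their class: either one, taken from left to right as drawn, is a 1,3-dipolar cycloaddition of a nitrone to an alkene.

The single change between the two reactions is the group on C5: methoxymethyl in the methoxymethyl member, cyclopropyl in the cyclopropyl member. The left-hand side of each holds two molecules. The nitrone is common to both: N9 bears an allyl group and O8, carries a formal positive charge against a formal negative charge on O8, and is doubly bonded to the methylene carbon C4. The partner is a terminal alkene, `[CH2:7]=[CH:5]COC` in the methoxymethyl member and `[CH2:7]=[CH:5]C1CC1` in the cyclopropyl member, with the methylene end C7 doubly bonded to C5. The right-hand side of each holds one neutral molecule with a five-membered ring running N9, C4, C7, C5, O8. Two bonds form in both members: C4-C7 and O8-C5. C4-N9 drops to a single bond, C7-C5 drops to a single bond, and the formal charges are gone. The changed group stands directly on C5, an atom whose bonds change: on the left-hand side C5 belongs to the alkene double bond, on the right-hand side it is a ring carbon bonded to O8 and C7.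

Both reaction energies are defined alike: the difference between the separate, relaxed molecules of the two sides, with the left-hand side subtracted; structures are not part of the comparison: reactants and products are those of B3LYP-D3(BJ)/def2-SVP, and so are the harmonic frequencies; the level B3LYP-D3(BJ)/def2-SVP and the gas phase are common to the four reaction energies; a difference of 1.0 kcal/mol or less is too close to call; above that, the lower reaction energy is the more negative or less positive one; in the free energies the temperature is 298.15 K and each molecule is an ideal gas at 1 atm; two molecules end as one in both reactions: translation and rotation are given up for vibration, a loss of entropy that the free energy counts and the electronic energy does not. In electronic energy the reaction energy of the methoxymethyl member is -35.6 kcal/mol and that of the cyclopropyl member -32.2 kcal/mol, so that the methoxymethyl member lies 3.4 kcal/mol lower. For the reaction energy in free energy the calculation returns -17.1 kcal/mol for the methoxymethyl member and -14.9 kcal/mol for the cyclopropyl member: a difference of 2.2 kcal/mol, and the methoxymethyl member lies lower. The difference, the cyclopropyl member's reaction energy less the methoxymethyl member's, is itself a reaction energy: that of a formal exchange, the cyclopropyl member's reaction run forwards and the methoxymethyl member's run backwards. The methoxymethyl member's reaction energy shifts by +18.5 kcal/mol between electronic energy and free energy; the cyclopropyl member's shifts by +17.3 kcal/mol; the difference was +3.4 kcal/mol and becomes +2.2 kcal/mol: a change of 1.2 kcal/mol. The count for this class covers 542 pairs built from 654 reactions: the median sizes are 17.4 kcal/mol for the shift of a reaction energy and 0.5 kcal/mol for the change of a difference; in eight pairs out of ten the change stays at 1.0 kcal/mol or less; a lower member can be named in electronic energy in 389 pairs: in free energy the same member is lower in 361, the other in none, and the call is too close in 28; the pairs counted for the class include this pair. For one more pair from the class, estimate the difference in free energy by the one in electronic energy; eight times out of ten the two lie within 1.0 kcal/mol; the ranking is kept in 361 of 389 ranked pairs; a difference changes by 0.5 kcal/mol in the median, a reaction energy on its own shifts by 17.4 kcal/mol: at least twice as much; the counts compare one setting with the other and give no verdict on the harmonic treatment. This pair: a change of 1.2 kcal/mol in the difference, outside the 1.0 kcal/mol that covers eight pairs in ten; in electronic energy as in free energy, the lower reaction energy belongs to the methoxymethyl member.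

How often such an estimate holds was counted on some computed cases of the class; for further cases it may hold less often.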